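What happens when this diazo compound meets the alkyne, and how high is the barrier?

Begin with the ring of atoms in which the bonds change, and read it from the reaction as drawn: `COC(=O)[C:9](C#N)=[N+:6]=[N-:3].CC(=O)[C:1]#[CH:5]>>COC(=O)[C@@:9]1(C#N)[N:6]=[N:3][CH:5]=[C:1]1C(C)=O`. At the transition state the reacting atoms form a ring of five atoms, running C9, N6, N3, C5, C1 and back to C9. Three of these atoms come from the diazo compound. C9 is its diazo carbon, and it carries the methyl ester group and the cyano group. N6 is the inner nitrogen, with the formal positive charge, and N3 is the outer nitrogen, with the formal negative charge. The other two atoms come from the alkyne. C1 carries the acetyl group, and C5 carries a hydrogen.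

Now follow the atoms forward. The diazo compound joins the alkyne through its two ends, C9 and N3. Two bonds form, C9-C1 and N3-C5, so the carbon with the ester and cyano groups is joined to the carbon with the acetyl group, and the outer nitrogen is joined to the carbon with the hydrogen. C9 ends up with four single bonds: to the ester carbon, to the cyano carbon, to N6 and to C1. The product as drawn has a five-membered ring with a nitrogen-nitrogen double bond and a carbon-carbon double bond, and neither nitrogen bears a formal charge. Now to the height of the barrier.

No structure was relaxed in a solvent: each number there rests on single points at the gas-phase geometries and is set against the gas phase; energies are electronic, at B3LYP-D3(BJ)/def2-SVP, the barrier counted from the complex of the two partners; 0.5 kcal/mol or less counts as about the same. For the closing of this ring the calculation finds a barrier of 20.6 kcal/mol in the gas phase. Acetonitrile raises the barrier by 1.2 kcal/mol in the conductor-like model and raises it by 0.7 kcal/mol in SMD. Toluene raises the barrier by 0.7 kcal/mol in the conductor-like model and raises it by 0.3 kcal/mol in SMD: the second counts as about the same as in the gas phase. Between the two solvents in the conductor-like model the barrier differs by 0.5 kcal/mol, which counts as about the same. By charge is meant the IAO charge. The labelled atoms are the diazo carbon C9, its two nitrogens N6 and N3, and the alkyne carbons C1 and C5; at them C9-C1 and N3-C5 form, C9-N6 drops to a single bond and C1-C5 drops to a double bond. Signs aside, the labelled atoms bear 0.22 e less charge at the transition state than at the reactant end of the path. Of every 100 steps computed alike whose labelled atoms bear over 0.10 e less charge, signs aside, at the transition state, acetonitrile in the conductor-like model lowers the barrier in 31, leaves it about the same in 36 and raises it in 33: this step is one of the 33 with the higher barrier; in SMD acetonitrile raises this step's barrier.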